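In the reaction `CC(=O)N(C)[CH:7]=[CH2:8].C[C:4](=[O:10])[O:1][OH:3]>>CC(=O)N(C)[C@@H:7]1[CH2:8][O:3]1.C[C:4]([OH:10])=[O:1]`, three bonds have to be made, C8-O3, C7-O3 and H3-O10, and two have to be broken, O3-H3 and O3-O1. The left side holds two molecules. One is an acetamide whose nitrogen carries a methyl group and a vinyl group: C7 is the vinyl carbon bonded to nitrogen, and C8 is the terminal methylene carbon. The other is peroxyacetic acid, in which a chain runs from the carbonyl carbon C4 through O1 to O3, and O3 carries H3. C4 also bears the carbonyl oxygen O10. The reasoning can start at O3. This oxygen has two bonds on the left, one to O1 and one to H3, and two different bonds on the right, one to C7 and one to C8. Its two old partners are lost, and its two new partners both come from the vinyl group. The two vinyl carbons stay bonded to each other, and C8-C7 drops to a single bond. The product `CC(=O)N(C)[C@@H:7]1[CH2:8][O:3]1` is an epoxide, a three-membered ring of two carbons and one oxygen, with the amide nitrogen on one ring carbon. The acetyl group and the methyl group on nitrogen stand on no bond that changes. The hydrogen H3 moves from O3 to O10, within the same peroxyacetic acid molecule. At C4, O1-C4 rises to a double bond and C4-O10 drops to a single bond. The carbonyl oxygen of the reactant thus becomes the hydroxyl oxygen of acetic acid, `C[C:4](=[O:1])[OH:10]`, and the inner peroxide oxygen becomes its carbonyl oxygen. All these changes belong to the same step, and the question is how high its barrier stands. No structure was relaxed in a solvent: each number there rests on single points at the gas-phase geometries and is set against the gas phase; energies are electronic, at B3LYP-D3(BJ)/def2-SVP, the barrier counted from the complex of the two partners; 0.5 kcal/mol or less counts as about the same. For the transfer of O3 to the vinyl group, the calculation gives a barrier of 19.7 kcal/mol in the gas phase. In acetonitrile the conductor-like model lowers the barrier by 4.6 kcal/mol and SMD lowers it by 3.8 kcal/mol. In toluene the conductor-like model lowers the barrier by 2.4 kcal/mol and SMD lowers it by 1.9 kcal/mol. Of the two solvents in the conductor-like model, acetonitrile gives the lower barrier, by 2.2 kcal/mol. By charge is meant the IAO charge. The named atoms are C7 and C8 of the vinyl group and C4, O1, O3, O10 and H3 of peroxyacetic acid; at them C8-O3, C7-O3 and H3-O10 form, O3-H3 and O3-O1 break, C8-C7 drops to a single bond, C4-O10 drops to a single bond, and O1-C4 rises to a double bond. Signs aside, the named atoms bear 0.20 e more charge at the transition state than at the reactant end of the path. Of every 100 steps computed alike whose named atoms bear over 0.10 e more charge, signs aside, at the transition state, acetonitrile in the conductor-like model lowers the barrier in 64, leaves it about the same in 20 and raises it in 16: this step is one of the 64 with the lower barrier; in SMD acetonitrile lowers this step's barrier.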